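What sits on the reacting atoms can be read from the drawing: `C[C:8](C)=[N+:2]=[N-:4].c1ccc(C[C:9]#[CH:7])nc1>>C[C:8]1(C)[N:2]=[N:4][C:9](Cc2ccccn2)=[CH:7]1`. C8 carries two methyl groups and stands at the end of the chain C8, N2, N4, with the formal charges on N2 and N4. C9 is the inner alkyne carbon and bears a methylene link to a pyridine ring; C7 is the terminal alkyne carbon and bears one hydrogen. As drawn, from left to right, this step is a 1,3-dipolar cycloaddition of a diazo compound to an alkyne. Which bonds have to change? C8-C7 forms and N4-C9 forms, and the product holds a ring of five atoms. C8-N2 drops to a single bond, and C7-C9 drops from a triple to a double bond.

What can be asked of these structures before any energy is known? Two things: how high the climb is, and where the step ends. The forecaster reasoned that the saturated linker would leave the triple bond unactivated. It reasoned that the two methyl groups on C8 should speed the addition by raising the occupied orbital of the dipole. It expected those same groups to cost some repulsion as the new bonds form. The forecaster reasoned that two new sigma bonds would replace two pi bonds. It judged that the quaternary carbon C8 would deny the ring any special stabilisation, and that the azo unit would lean toward loss of nitrogen. It concluded that the step should still be strongly exothermic.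

Can any of that be trusted? Only a number can answer, and a number needs its terms. How high, then, is the climb? The terms come first: the setting, unless another is named: electronic energy, ωB97M-V/def2-TZVP//B3LYP-D3(BJ)/def2-SVP, the gas phase, with a barrier measured from the separated molecules. The transition state has its reacting atoms in a ring of five atoms. For this saddle point the calculation gives a 12.4 kcal/mol barrier at ωB97M-V/def2-TZVP//B3LYP-D3(BJ)/def2-SVP in the gas phase, in electronic energy, above the separated molecules. On the height itself, the blind forecast of 15.0 kcal/mol for the barrier in electronic energy above the separated molecules at ωB97M-V/def2-TZVP//B3LYP-D3(BJ)/def2-SVP in the gas phase proved 2.6 kcal/mol too high.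

Is that figure tied to one level? Level after level on the same structures (the saddle point and the minima on both sides, from B3LYP-D3(BJ)/def2-SVP), the barrier in electronic energy above the separated molecules in the gas phase reads 9.6 kcal/mol at B3LYP-D3(BJ)/def2-SVP, 14.9 kcal/mol at B3LYP/6-31G(d), 12.5 kcal/mol at ωB97X-D/def2-SVP and 12.4 kcal/mol at ωB97M-V/def2-TZVP. What does each move away from the geometry's own level amount to? Going from B3LYP-D3(BJ)/def2-SVP to B3LYP/6-31G(d)//B3LYP-D3(BJ)/def2-SVP, in electronic energy in the gas phase, raises the barrier, counted from the separated molecules, by 5.3 kcal/mol. Next, going from B3LYP-D3(BJ)/def2-SVP to ωB97X-D/def2-SVP//B3LYP-D3(BJ)/def2-SVP, in electronic energy in the gas phase, raises the barrier, counted from the separated molecules, by 2.9 kcal/mol.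

And what of a continuum around the molecules? The barrier, counted from the separated molecules, moves by 0.5 kcal/mol on the way from the gas phase into a conductor-like polarizable continuum model of toluene, at B3LYP-D3(BJ)/def2-SVP, in electronic energy: the two values count as about the same. Then, the barrier, counted from the separated molecules, moves by 0.3 kcal/mol on the way from the gas phase into the SMD (solvation model based on density) continuum model of toluene, at B3LYP-D3(BJ)/def2-SVP, in electronic energy: the two values count as about the same. Next, the barrier, counted from the separated molecules, moves by 0.8 kcal/mol on the way from the gas phase into a conductor-like polarizable continuum model of acetonitrile, at B3LYP-D3(BJ)/def2-SVP, in electronic energy: the two values count as about the same. Last, the barrier, counted from the separated molecules, moves by 0.2 kcal/mol on the way from the gas phase into the SMD (solvation model based on density) continuum model of acetonitrile, at B3LYP-D3(BJ)/def2-SVP, in electronic energy: the two values count as about the same.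

Where does the step lead, and how far down? The path closes with a reaction energy of -57.2 kcal/mol at ωB97M-V/def2-TZVP//B3LYP-D3(BJ)/def2-SVP in the gas phase, in electronic energy, between the minima at the two ends of the path. The geometry's own functional gives a reaction energy of -52.5 kcal/mol at B3LYP-D3(BJ)/def2-SVP in the gas phase, in electronic energy, between the minima at the two ends of the path. The separated species give a reaction energy of -60.6 kcal/mol at ωB97M-V/def2-TZVP//B3LYP-D3(BJ)/def2-SVP in the gas phase, in electronic energy, between the separate, relaxed molecules of the two sides. The blind forecast of -42.0 kcal/mol for the reaction energy in electronic energy between the separate, relaxed molecules of the two sides at ωB97M-V/def2-TZVP//B3LYP-D3(BJ)/def2-SVP in the gas phase proved 18.6 kcal/mol too high.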